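Question: when `C=[N+]=[N-]` adds across the carbon-carbon double bond of `C=C(C)C(=O)N(C)C` to give `CN(C)C(=O)C1(C)CN=NC1`, how high is the barrier, and what does the transition state look like?

The forecaster thought at once of a cycloaddition in a single step that would close a ring of five atoms. The forecaster reasoned that the carbon end of the diazo compound should carry the greater part of its electron density, and that the terminal alkene carbon should be the electrophilic end of the double bond. To the forecaster the pairing asked about was the less favourable one, since the nucleophilic carbon would have to attach to the alkene carbon that bears the methyl and the amide groups. It reasoned that the weaker nitrogen end would have to bond to the electrophilic terminal carbon. The forecaster judged the dimethylamide group to be a weaker activator than an ester would be, so the alkene was thought to be polarised only weakly. The barrier was therefore expected to lie above that of an unhindered acrylate. For the geometry, the forecaster argued that the mismatch should bring the two new bonds closer to balance than usual. The carbon-carbon contact was expected to be the longer of the two, because the forecaster pictured the substituted carbon as hard to reach, while the nitrogen-carbon contact should close further. The forecaster concluded that the transition state would be central, neither near the reactants nor near the product.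

Now the structures as drawn, with the labels of `[CH2:6]=[N+:5]=[N-:7].CN(C)C(=O)[C:4](C)=[CH2:1]>>CN(C)C(=O)[C@@:4]1(C)[CH2:6][N:5]=[N:7][CH2:1]1`. For the names, partner A is `[CH2:6]=[N+:5]=[N-:7]`, which bears N5, C6 and N7, and partner B is `[CH2:1]=[C:4](C)C(=O)N(C)C`, which bears C1 and C4. C6 is the methylene carbon of partner A, N5 its middle nitrogen and N7 its terminal nitrogen. C4 is the alkene carbon of partner B that carries the methyl group and the amide carbonyl, and C1 is its methylene end. C6-C4 forms and N7-C1 forms. C4-C1 and C6-N5 each drop to a single bond, and the product ring holds five atoms, namely C1, C4, C6, N5 and N7.

How does the path run? In the calculation, the path runs in one stage. At the saddle point the reacting atoms form a ring of five atoms. The carbon-carbon contact comes out as C6-C4 measuring 2.21 Å at the transition state. The forecast of 2.42 Å for C6-C4 was 0.21 Å too long. The other contact appears as N7-C1 measuring 2.28 Å. On this second distance, the forecast of 2.28 Å for N7-C1 was exactly right, which counts as a hit. For scale, the finished ring has C6-C4 measuring 1.55 Å at the product end of the path and N7-C1 measuring 1.48 Å.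

How far have the bonds come at that point? A word on definitions: the charges are IAO charges and the bond orders are of Wiberg's kind, in the IAO basis, at B3LYP-D3(BJ)/def2-SVP. The bonds that already exist show a bond order of 1.32 for C6-N5 at the transition state, a bond order of 1.55 for C4-C1 and a bond order of 2.27 for N5-N7. For the new ones, the bond order of C6-C4 at the transition state, 0.36, and that of N7-C1, 0.31, are about the same. Expressed as progress, on average the two forming bonds stand at 34% of their change in bond order at the transition state, and the computed structure has a synchronicity of 0.92 at the transition state. As to charge flow, partner A has given up 0.11 e of charge at the transition state. Where the saddle point lies along the path is the next item: the blind forecast that the transition state would be central does not hold: this is an early transition state.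

What remains is the energy. The convention is this: barriers are counted from the complex of the two partners; unless something else is named they are given in enthalpy, in the gas phase, at ωB97M-V/def2-TZVP//B3LYP-D3(BJ)/def2-SVP. The ring closure comes with a reaction energy in enthalpy between the minima at the two ends of the path at ωB97M-V/def2-TZVP//B3LYP-D3(BJ)/def2-SVP in the gas phase that comes to -28.2 kcal/mol. A split of the climb into its parts is available: the 18.3 kcal/mol of electronic energy to distort partner A, the 13.6 kcal/mol of electronic energy to distort partner B and the electronic interaction energy of -17.8 kcal/mol between them add up to the barrier of 14.1 kcal/mol in electronic energy above the separated molecules at B3LYP-D3(BJ)/def2-SVP in the gas phase. The value that answers the question is a 22.6 kcal/mol barrier in enthalpy above the complex of the two partners at ωB97M-V/def2-TZVP//B3LYP-D3(BJ)/def2-SVP in the gas phase. Against that value, the blind forecast of 19.0 kcal/mol for the barrier in enthalpy above the complex of the two partners at ωB97M-V/def2-TZVP//B3LYP-D3(BJ)/def2-SVP in the gas phase was 3.6 kcal/mol too low.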